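`C[C:8](=O)[C@@H:2](C)/[C:1](C)=[CH:7]/C`

I start with the ring of four reacting atoms at the saddle point, C8, C2, C1 and C7, in this step: `C[C:8](=O)[C@@H:2](C)/[C:1](C)=[CH:7]/C>>C[C:8](=O)[C@H:7](C)/[C:1](C)=[CH:2]/C`.

I read the left side. C8 is a carbonyl carbon bonded to C2, and C1 is double-bonded to C7. Now the right side. C8 is bonded to C7, and C1 is double-bonded to C2. That settles the bond changes. C8-C7 forms. C2-C8 breaks. C2-C1 rises to a double bond. C1-C7 drops to a single bond. The carbonyl group has moved across the allyl unit, in one step. I strip the labels, and the two sides are mirror images.

My geometries are fixed: the saddle point and the minima on both sides were optimised at B3LYP-D3(BJ)/def2-SVP. Every other level is a single point on them. Two questions are open. How high is this saddle point? How far does the number differ from level to level?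

I fix the convention: barriers are counted from the minimum at the reactant end of the path; unless something else is named they are given in electronic energy, in the gas phase, at B3LYP-D3(BJ)/def2-SVP. The geometry's own level gives a 56.0 kcal/mol barrier in electronic energy above the minimum at the reactant end of the path at B3LYP-D3(BJ)/def2-SVP in the gas phase. The first single point comes to a 56.6 kcal/mol barrier in electronic energy above the minimum at the reactant end of the path at B3LYP/def2-SVP//B3LYP-D3(BJ)/def2-SVP in the gas phase. I move on to the next one, which gives a 55.3 kcal/mol barrier in electronic energy above the minimum at the reactant end of the path at M06-2X/def2-TZVP//B3LYP-D3(BJ)/def2-SVP in the gas phase. The third single point yields a 56.9 kcal/mol barrier in electronic energy above the minimum at the reactant end of the path at ωB97M-V/def2-TZVP//B3LYP-D3(BJ)/def2-SVP in the gas phase.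

Now the two ends of the path. What separates them? I start again from the geometry's own level, with a 0.0 kcal/mol reaction energy in electronic energy between the minima at the two ends of the path at B3LYP-D3(BJ)/def2-SVP in the gas phase. The first single point has a 0.0 kcal/mol reaction energy in electronic energy between the minima at the two ends of the path at B3LYP/def2-SVP//B3LYP-D3(BJ)/def2-SVP in the gas phase. The second has a 0.0 kcal/mol reaction energy in electronic energy between the minima at the two ends of the path at M06-2X/def2-TZVP//B3LYP-D3(BJ)/def2-SVP in the gas phase. The third has a 0.0 kcal/mol reaction energy in electronic energy between the minima at the two ends of the path at ωB97M-V/def2-TZVP//B3LYP-D3(BJ)/def2-SVP in the gas phase.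

Back to the barrier, level by level, in the same order. What does the dispersion term do to it? At B3LYP-D3(BJ)/def2-SVP, in electronic energy, the D3(BJ) dispersion term moves the barrier, counted from the minimum at the reactant end of the path, by 0.7 kcal/mol, which counts as about the same. I take the next level now. Set against B3LYP-D3(BJ)/def2-SVP, M06-2X/def2-TZVP//B3LYP-D3(BJ)/def2-SVP moves the barrier, counted from the minimum at the reactant end of the path, by 0.7 kcal/mol, which counts as about the same, both in electronic energy in the gas phase. One level remains, and I close with it. Set against B3LYP-D3(BJ)/def2-SVP, ωB97M-V/def2-TZVP//B3LYP-D3(BJ)/def2-SVP moves the barrier, counted from the minimum at the reactant end of the path, by 0.9 kcal/mol, which counts as about the same, both in electronic energy in the gas phase.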